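`O=c1o[cH:5][cH:6][cH:3][c:1]1C(F)(F)F.[CH:8]#[CH:4]>>O=C1O[C@H:5]2[CH:6]=[CH:3][C@:1]1(C(F)(F)F)[CH:8]=[CH:4]2`

`O=c1o[cH:5][cH:6][cH:3][c:1]1C(F)(F)F.c1coc([C:8]#[CH:4])n1>>O=C1O[C@@H:5]2[CH:6]=[CH:3][C@@:1]1(C(F)(F)F)[C:8](c1ncco1)=[CH:4]2`

Read from left to right, both reactions drawn here are of one class: each is a Diels-Alder reaction of a 2-pyrone with an alkyne.

The single change between the hydrogen member and the oxazol-2-yl member is the group on C8 of the alkyne: a hydrogen atom in the hydrogen member, an oxazol-2-yl ring in the oxazol-2-yl member. That ring is joined to C8 through its carbon between the ring oxygen and the ring nitrogen. In both members the other alkyne carbon, C4, carries a hydrogen atom, so the partner of the hydrogen member is acetylene and the partner of the oxazol-2-yl member is a terminal alkyne. The pyrone partner is the same in both. It is a six-membered ring that holds one ring oxygen and a lactone carbonyl group, and one ring carbon bears a trifluoromethyl group. That carbon is C1, next to the carbonyl carbon; C5 is the ring carbon bonded to the ring oxygen, and C1, C3, C6 and C5 make up the diene. Two bonds form, C1-C8 and C5-C4, and no bond breaks as drawn. C3-C6 rises to a double bond, C1-C3 and C6-C5 each drop to a single bond, and C8-C4 goes from a triple to a double bond. The oxazol-2-yl group stands on an atom that gains a bond, and in the product C8 is bonded to C1, the carbon bearing the trifluoromethyl group. Each product is a bicyclic lactone with C1 and C5 as bridgeheads, linked by three bridges: the lactone unit, C3-C6 and C8-C4.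

The geometries come from B3LYP-D3(BJ)/def2-SVP for both kinds of energy, the harmonic frequencies from the same level; both members' barriers are counted from the separated molecules; no lower barrier is named where the two lie within 1.0 kcal/mol; every barrier below is computed at B3LYP-D3(BJ)/def2-SVP in the gas phase; a free energy here means 298.15 K and an ideal gas at 1 atm for every molecule; at the saddle point the two molecules move as one: of two molecules' translation and rotation only one molecule's is left, and the free energy counts that loss where the electronic energy does not.

The barriers in electronic energy are 17.9 kcal/mol for the hydrogen member and 16.3 kcal/mol for the oxazol-2-yl member: the two lie 1.6 kcal/mol apart, and the oxazol-2-yl member has the lower barrier.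

In free energy the barrier is 29.7 kcal/mol for the hydrogen member and 29.7 kcal/mol for the oxazol-2-yl member; no gap shows to the tenth: too close to call.

With the change of the kind of energy the hydrogen member's barrier moves by +11.8 kcal/mol and the oxazol-2-yl member's by +13.4 kcal/mol; the gap, the oxazol-2-yl member's barrier less the hydrogen member's, goes from -1.6 kcal/mol to 0.0 kcal/mol: a move of 1.6 kcal/mol.

Among 533 counted pairs that 315 reactions of the class form, the sizes of the moves have these medians: 13.3 kcal/mol for a barrier, 0.6 kcal/mol for a gap; for eight of ten gaps the move is 1.9 kcal/mol or less; 344 of the pairs have a gap that is called in electronic energy: in free energy the order is kept in 265 of these, turned round in 4 and too close to call in 75; the count holds this pair too.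

Turning to a further pair of the class, what the gap is in electronic energy serves as the estimate in free energy, and 1.9 kcal/mol is what eight of ten keep within; against a gap's 0.6 kcal/mol, a barrier's own median move is 13.3 kcal/mol: twice as much or more; none of these numbers says how accurate the harmonic treatment is.

This pair's own move of the gap, 1.6 kcal/mol, lies within the 1.9 kcal/mol of eight in ten; the pair's order, called in electronic energy, comes too close to call in free energy.

How often such an estimate holds was counted on some computed cases of the class; for further cases it may hold less often.

Outside that comparison, on the same geometries, the more reliable ωB97M-V/def2-TZVP gives electronic barriers of 22.2 kcal/mol for the hydrogen member and 24.4 kcal/mol for the oxazol-2-yl member. By those values the hydrogen member has the lower barrier, the reverse of the order found above. In free energy, by the same corrections as above, they become 34.0 kcal/mol for the hydrogen member and 37.8 kcal/mol for the oxazol-2-yl member, so there the hydrogen member has the lower barrier.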